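Exam question: which bonds change in `Clc1cccc([C@H:7]([CH:9]=[CH2:1])[O:8][C:4](C(Cl)(Cl)Cl)=[NH:2])c1>>Clc1cccc(/[CH:7]=[CH:9]\[CH2:1][NH:2][C:4](C(Cl)(Cl)Cl)=[O:8])c1`, in what order, and how high is the barrier?

C7 bears the chlorophenyl ring, O8 and C9, and C9 is joined by a double bond to the end carbon C1. O8 links C7 to C4, which bears the trichloromethyl group and a double bond to N2. As drawn, from left to right, this step is a [3,3]-sigmatropic rearrangement of an allylic imidate to an amide (the Overman type). N2-C1 forms and O8-C7 breaks. As drawn, C4-O8 rises to a double bond and N2-C4 drops to a single bond. C7-C9 rises to a double bond and C9-C1 drops to a single bond. These bonds run round the six atoms N2, C4, O8, C7, C9 and C1.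

The forecaster reasoned that the aryl ring on C7 would stabilise positive charge at that carbon as the carbon-oxygen bond lengthened. It argued that the trichloromethyl group on C4 would make that bond easier to break and N2 a poorer nucleophile. The forecaster concluded that O8-C7 should change first and that N2-C1 should lag. The forecaster reasoned that the new amide carbonyl and the conjugation of the new double bond with the aryl ring should make the product much more stable. It judged that the transition state should therefore lie early. The forecaster thought that this gain in stability should lower the barrier against a plain allyl imidate. It expected one concerted transition state and a path in one stage.

For the calculation, energies are given in electronic energy at B3LYP-D3(BJ)/def2-SVP in the gas phase, unless something else is named, and a barrier is counted from the minimum at the reactant end of the path. This step's numbers are for its chair transition state. Bond orders are Wiberg bond orders in the IAO basis.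

Where does the transition state lie? The transition state lies at 41% of the stretch of the path in which the bonds change. The blind forecast that the transition state would be early does not hold: the two forming and breaking bonds have made 42% of their change in bond order at the transition state, on average: by that measure (under 40% early, over 60% late) it is central; where it lies on the way, in per cent of the stretch, is another measure. The bonds to watch there are N2-C1 and O8-C7: 41% into the stretch of the path in which the bonds change, the electronic energy at B3LYP-D3(BJ)/def2-SVP in the gas phase stands at 26.8 kcal/mol above the minimum at the reactant end of the path; N2-C1 is 2.32 Å long (bond order 0.23), O8-C7 is 2.01 Å long (0.35).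

How high is the barrier? The climb comes out as a 34.7 kcal/mol barrier in electronic energy above the minimum at the reactant end of the path at ωB97M-V/def2-TZVP//B3LYP-D3(BJ)/def2-SVP in the gas phase, and beside it stands a 26.8 kcal/mol barrier in electronic energy above the minimum at the reactant end of the path at B3LYP-D3(BJ)/def2-SVP in the gas phase. The blind forecast of 25.0 kcal/mol for the barrier in electronic energy above the minimum at the reactant end of the path at B3LYP-D3(BJ)/def2-SVP in the gas phase was 1.8 kcal/mol too low, which counts as a hit.

Do O8-C7 and N2-C1 change together or one after the other? The blind forecast that O8-C7 would change before N2-C1 along the path holds: along the path N2-C1 lags behind O8-C7. Bond by bond, O8-C7 is half changed at 33% of the stretch of the path in which the bonds change, and N2-C1 is half changed at 62% of that stretch. As to the profile, the blind forecast that the path would run in one stage holds: the path has a single stage.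

Then look again at N2-C1 and O8-C7: 98% into the stretch of the path in which the bonds change, the electronic energy at B3LYP-D3(BJ)/def2-SVP in the gas phase stands at 1.0 kcal/mol below the minimum at the reactant end of the path; N2-C1 is 1.56 Å long (bond order 0.90), O8-C7 is 2.48 Å long (0.02). The point at 98% of that stretch is not the path's end: its energy stands 22.2 kcal/mol above the minimum at the product end of the path. The step has a reaction energy in electronic energy between the minima at the two ends of the path at B3LYP-D3(BJ)/def2-SVP in the gas phase that comes to -23.2 kcal/mol.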